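When I look at a step like this, I start with what hangs on the atoms that react. The reaction as drawn is `C[C:2](C)=[CH:3][CH:8]=[O:9].c1coc([CH:4]=[CH2:5])c1>>C[C:2]1(C)[CH:3]=[CH:8][O:9][C@@H:4](c2ccco2)[CH2:5]1`. In `C[C:2](C)=[CH:3][CH:8]=[O:9]` two methyl groups sit on C2, and C3 beside it carries one hydrogen. C8 is the aldehyde carbon, with O9 on it. In `c1coc([CH:4]=[CH2:5])c1` the furan ring sits on C4, and C5 is a bare methylene end.

As drawn, from left to right, this step is a hetero-Diels-Alder reaction of a heterodiene with an alkene.

Two bonds form: C2-C5 and O9-C4. The methylene end therefore joins the carbon with the two methyl groups, and the oxygen joins the carbon with the furan ring. In the drawing, C3-C8 rises to a double bond. C2-C3 drops to a single bond, C8-O9 drops to a single bond and C5-C4 drops to a single bond. The product is a six-membered ring with one oxygen in it. It keeps both methyl groups on C2, and the furan ring stays on C4, now next to O9.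

The structures come from B3LYP-D3(BJ)/def2-SVP: the saddle point and the minima on both sides were optimised there, and every other level in this account is a single point on those geometries. At the saddle point the reacting atoms form a ring of six atoms, and the arrangement is endo.

If I met one barrier for this step in a paper, how far could I lean on that figure? How high is the barrier at each level, how much energy separates the two sides, and how far does each level stand from the level of the geometry?

The setting, unless another is named: electronic energy, B3LYP-D3(BJ)/def2-SVP, the gas phase, with a barrier measured from the separated molecules. Here the step has a 19.4 kcal/mol barrier above the separated molecules, in electronic energy at B3LYP-D3(BJ)/def2-SVP in the gas phase.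

What do the other levels give? The first single point shows a 28.2 kcal/mol barrier above the separated molecules, in electronic energy at B3LYP/6-31G(d)//B3LYP-D3(BJ)/def2-SVP in the gas phase. The second shows an 18.9 kcal/mol barrier above the separated molecules, in electronic energy at B3LYP-D3(BJ)/6-31G(d)//B3LYP-D3(BJ)/def2-SVP in the gas phase. Moving to the third, the calculation has a 20.3 kcal/mol barrier above the separated molecules, in electronic energy at PBE0-D3(BJ)/def2-TZVP//B3LYP-D3(BJ)/def2-SVP in the gas phase. The fourth comes out with a 25.1 kcal/mol barrier above the separated molecules, in electronic energy at ωB97X-D/6-311+G(d,p)//B3LYP-D3(BJ)/def2-SVP in the gas phase.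

Now the two ends of the step, reactants and product. The starting entry is a reaction energy that comes to -22.2 kcal/mol between the separate, relaxed molecules of the two sides, in electronic energy at B3LYP-D3(BJ)/def2-SVP in the gas phase. Beside it stands a reaction energy that comes to -13.9 kcal/mol between the separate, relaxed molecules of the two sides, in electronic energy at B3LYP/6-31G(d)//B3LYP-D3(BJ)/def2-SVP in the gas phase. The next entry is a reaction energy that comes to -21.6 kcal/mol between the separate, relaxed molecules of the two sides, in electronic energy at B3LYP-D3(BJ)/6-31G(d)//B3LYP-D3(BJ)/def2-SVP in the gas phase. Then comes a reaction energy that comes to -26.7 kcal/mol between the separate, relaxed molecules of the two sides, in electronic energy at PBE0-D3(BJ)/def2-TZVP//B3LYP-D3(BJ)/def2-SVP in the gas phase. The remaining single point yields a reaction energy that comes to -24.9 kcal/mol between the separate, relaxed molecules of the two sides, in electronic energy at ωB97X-D/6-311+G(d,p)//B3LYP-D3(BJ)/def2-SVP in the gas phase.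

Back to the barrier, and to the distance of each level from the level of the geometry, in the same order. To begin, set against B3LYP-D3(BJ)/def2-SVP, B3LYP/6-31G(d)//B3LYP-D3(BJ)/def2-SVP raises the barrier, counted from the separated molecules, by 8.8 kcal/mol; both barriers are in electronic energy in the gas phase. Next, set against B3LYP-D3(BJ)/def2-SVP, B3LYP-D3(BJ)/6-31G(d)//B3LYP-D3(BJ)/def2-SVP moves the barrier, counted from the separated molecules, by 0.5 kcal/mol: the two values count as about the same; both barriers are in electronic energy in the gas phase. Third, set against B3LYP-D3(BJ)/def2-SVP, PBE0-D3(BJ)/def2-TZVP//B3LYP-D3(BJ)/def2-SVP moves the barrier, counted from the separated molecules, by 0.9 kcal/mol: the two values count as about the same; both barriers are in electronic energy in the gas phase. Finally, set against B3LYP-D3(BJ)/def2-SVP, ωB97X-D/6-311+G(d,p)//B3LYP-D3(BJ)/def2-SVP raises the barrier, counted from the separated molecules, by 5.7 kcal/mol; both barriers are in electronic energy in the gas phase.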